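Read the drawing before anything else: `C1CC1[NH2+:9][BH3-:1].CC(C)(Cl)[CH:6]=[O:5]>>C1CC1[NH:9][BH2:1].CC(C)(Cl)[CH2:6][OH:5]`. The step drawn here, read from left to right, is a transfer of two hydrogens from an amine borane to a carbonyl group. Partner A is `[BH3-:1][NH2+:9]C1CC1`, which bears B1, H1, H9 and N9, and partner B is `CC(C)(Cl)[CH:6]=[O:5]`, which bears O5 and C6. What sits on the reacting atoms? N9 carries the cyclopropyl ring, B1 and two hydrogens, one of which is H9. B1 carries three hydrogens, one of which is H1. The drawing puts a formal plus on N9 and a formal minus on B1, and neither charge remains on the right side. C6 is a carbonyl carbon with one hydrogen of its own. Its neighbour is a carbon bearing chlorine and two methyl groups. O5 has no other substituent. Which bonds must change? H9-O5 and H1-C6 form, H9-N9 and B1-H1 break, and the C6-O5 double bond drops to a single bond.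

What would one expect from these structures alone? The forecaster reasoned that the boron-hydrogen bond was weaker and more polarizable than the nitrogen-hydrogen bond. The forecaster concluded that H1 would move first. The negative charge developing on oxygen was expected to be stabilized before H9 arrived. The forecaster pictured H1-C6 further along than H9-N9 at the transition state. The forecaster guessed a distance for each of these two bonds. The forecaster argued that the chlorine would withdraw electrons through the adjacent carbon and make C6 a better acceptor. For the free energy barrier it expected a penalty for bringing two molecules together, and it expected the chlorine to lower the barrier somewhat.

All of that still has to be tested, and the geometry of the saddle point comes next. The optimised structure has a single imaginary frequency of 506i cm-1. Its four reacting distances are 1.47 Å for H9-O5 and 1.40 Å for H1-C6 and 1.10 Å for H9-N9 and 1.35 Å for B1-H1 at the transition state. The forecast of 1.35 Å for H1-C6 proved 0.05 Å too short, which counts as a hit. Now the nitrogen end: the forecast of 1.15 Å for H9-N9 proved 0.05 Å too long, which counts as a hit. Where did the two breaking bonds start? The path opens with H9-N9 measuring 1.03 Å at the reactant end of the path and B1-H1 measuring 1.23 Å. And where do the two forming bonds settle? The path closes with H9-O5 measuring 0.97 Å at the product end of the path and H1-C6 measuring 1.10 Å.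

How far has each bond come, then? To put all four on one scale, charges are IAO charges and bond orders are Wiberg bond orders in the IAO basis, at B3LYP-D3(BJ)/def2-SVP. On that scale, H1-C6 stands at 42% of its change in bond order at the transition state, and H9-N9 stands at 20% of its change in bond order. The blind forecast that H1-C6 would be further along than H9-N9 at the transition state holds: at the transition state, H9-N9 is less advanced than H1-C6. Turning to the boron end, B1-H1 stands at 45% of its change in bond order at the transition state, and at the transition state, B1-H1 and H1-C6 are about equally far along. What of H9 and its two partners? Along the path H9-O5 and H9-N9 change together, and H9-O5 stands at 20% of its change in bond order at the transition state. Where does this point lie between the two ends? The four forming and breaking bonds have made 32% of their change in bond order on average, and this is an early transition state. Is there an intermediate to look for? Along the path the bonds change in one stage.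

Which motion makes up the imaginary mode? H1-C6 makes up 55% of the stretching of the four forming and breaking bonds in the imaginary mode, and H9-O5 makes up 21% of the stretching of the four forming and breaking bonds in the imaginary mode. Which partner gives up electrons on the way? Partner A has given up 0.28 e of charge at the transition state.

How high is the climb? The level is B3LYP-D3(BJ)/def2-TZVP//B3LYP-D3(BJ)/def2-SVP in the gas phase, the energies are given in free energy (low modes after Grimme, 1 M) and a barrier is counted from the separated molecules, unless something else is named. The calculation arrives at a barrier that comes to 11.0 kcal/mol in free energy (low modes after Grimme, 1 M) above the separated molecules at B3LYP-D3(BJ)/def2-TZVP//B3LYP-D3(BJ)/def2-SVP in the gas phase. The blind forecast of 20.0 kcal/mol for the barrier in free energy (low modes after Grimme, 1 M) above the separated molecules at B3LYP-D3(BJ)/def2-TZVP//B3LYP-D3(BJ)/def2-SVP in the gas phase proved 9.0 kcal/mol too high. Where does the step end? Its balance is a reaction energy of -23.1 kcal/mol in free energy (low modes after Grimme, 1 M) between the separate, relaxed molecules of the two sides at B3LYP-D3(BJ)/def2-TZVP//B3LYP-D3(BJ)/def2-SVP in the gas phase.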